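`C1CC1[C:3]#[N+:5][O-:9].C[C:1]1=[CH:8]C1`

Start with the ring of five atoms in which the bonds change, C3, N5, O9, C8 and C1, and find them in the reaction as drawn: `C1CC1[C:3]#[N+:5][O-:9].C[C:1]1=[CH:8]C1>>C[C@@:1]12C[C@@H:8]1[O:9][N:5]=[C:3]2C1CC1`. As drawn, from left to right, this step is a 1,3-dipolar cycloaddition of a nitrile oxide to an alkene.

What do you have on the left? The first molecule is the nitrile oxide, in which C3 is triple-bonded to N5, with a formal plus charge on N5 and a formal minus charge on O9. C3 also bears a cyclopropyl group. The second molecule is a cyclopropene: C1 and C8 share the double bond, and a methylene carbon closes the three-membered ring. C1 bears a methyl group, and C8 bears one hydrogen.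

And on the right? You have one molecule with two fused rings, besides the cyclopropyl group. A five-membered ring, with oxygen and nitrogen side by side, shares the C1-C8 bond with the three-membered ring.

Which bonds are new? Two bonds form: C3-C1 joins the two carbons, and O9-C8 joins the oxygen to the carbon that bears the hydrogen. Which bonds are gone? No drawn bond breaks outright: C3-N5 drops to a double bond, and C1-C8 drops to a single bond. The formal charges on N5 and O9 are gone from the drawing. C1 is now a quaternary carbon, and the product is drawn with defined stereochemistry at C1 and C8.

The two reaction energies told here are taken between the separate, relaxed molecules of the two sides, as the product side's energy less the reactant side's; in this class two molecules become one; the geometries, the harmonic frequencies and the energies all come from one level, B3LYP-D3(BJ)/def2-SVP in the gas phase; each species counts as an ideal gas at 1 atm, 298.15 K. This step has an electronic reaction energy of -66.2 kcal/mol; in free energy it stands at -47.6 kcal/mol: a correction of +18.6 kcal/mol. By itself the entropy term is +15.5 kcal/mol: of two molecules' translation and rotation only one molecule's is left in the product; the rest of the correction, +3.1 kcal/mol, is zero-point energy and thermal enthalpy. For the 22,021 computed steps of whatever class in which two molecules become one, the largest with 28 non-hydrogen atoms, +18.1 kcal/mol is the median correction, and from +16.1 kcal/mol to +19.7 kcal/mol lie four in five; so a step of no known class is estimated by its electronic reaction energy plus 18.1 kcal/mol, with 2.0 kcal/mol as the margin. The margin is too narrow for some kinds of joining, though, whose correction is only about 15 kcal/mol. In this one class 1,539 steps are counted: median correction +17.3 kcal/mol, four fifths of them between +15.4 kcal/mol and +18.5 kcal/mol; this step's own correction lies over that range. The reaction energy in free energy of a further step of this class is estimated by its electronic reaction energy plus 17.3 kcal/mol, the margin being 1.9 kcal/mol, as far as that range reaches from the median; it is the correction's spread that the margin measures: how accurate the reaction energy is at this level is another matter. On this step the coarser rule gives -48.1 kcal/mol against -47.6 kcal/mol computed: 0.5 kcal/mol apart, inside the coarser rule's margin of 2.0 kcal/mol. The class's rule, worked likewise: -66.2 kcal/mol plus 17.3 kcal/mol gives -48.9 kcal/mol, 1.3 kcal/mol from the computed -47.6 kcal/mol, inside the class's margin of 1.9 kcal/mol; on this step the rule by the count of molecules is the closer of the two; a step beyond the end of the class's range that lies nearer the median can still lie inside the class's margin, which is that range's longer side.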